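Note to self, for later rereading. The forecaster saw the structures, the bonds that change, the level, the medium and what was asked; it saw no number of the calculation. The step as drawn: `Clc1cccc([S@@:8](=[O:6])[S:2][CH:9]2CCCC2)c1>>Clc1cccc([S:8][OH:6])c1.C1CC[C:9](=[S:2])C1`.

As drawn, from left to right, this step is a syn elimination of a thiosulfinate over five centres, giving a thiocarbonyl compound and a sulfenic acid.

Reading the drawing first. S8 is bonded to the aryl ring, whose chlorine stands meta to that sulfur, and also to the oxygen O6 and to the second sulfur S2. S2 is bonded to C9, a carbon of the cyclopentane ring that carries the hydrogen H9. On the right-hand side the former H9 is on O6, S2-S8 is gone and S2 is left on the ring carbon. So H9-O6 forms, while H9-C9 and S2-S8 break. C9-S2 rises to a double bond and S8-O6 drops to a single bond. At the transition state the reacting atoms H9, O6, S8, S2 and C9 form a ring of five atoms.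

Now the forecaster's line of thought. The forecaster reasoned that stretching the weak sulfur-sulfur bond would cost little. It thought the polarized oxygen on S8 would serve as a reasonable internal base. The forecaster judged that the sulfur on C9 would somewhat activate the hydrogen there. It expected the two alkyl arms of the ring to stabilize the forming thiocarbonyl group. The forecaster assumed that the meta chlorine would weaken the sulfur-sulfur bond a little further. It argued that a thiocarbonyl product of poor stability would push the barrier back up. The forecaster inferred its figure for the barrier from this balance. For the geometry, the forecaster pictured the hydrogen roughly midway between carbon and oxygen. It expected H9-C9 to be stretched beyond its normal length and H9-O6 to be still unfinished. The forecaster concluded that the transition state would be central.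

Now the calculation, starting with its convention: the setting, unless another is named: enthalpy, ωB97M-V/def2-TZVP//B3LYP-D3(BJ)/def2-SVP, the gas phase, with a barrier measured from the reactant at its lowest located minimum. The saddle point on this path carries a single imaginary frequency of 1190i cm-1, and the path runs in one stage.

How high is the climb? Passing the saddle point costs a 25.3 kcal/mol barrier in enthalpy above the reactant at its lowest located minimum at ωB97M-V/def2-TZVP//B3LYP-D3(BJ)/def2-SVP in the gas phase. The blind forecast of 27.0 kcal/mol for the barrier in enthalpy above the reactant at its lowest located minimum at ωB97M-V/def2-TZVP//B3LYP-D3(BJ)/def2-SVP in the gas phase turned out 1.7 kcal/mol too high, which counts as a hit. For the step as a whole the calculation has a reaction energy that comes to 12.6 kcal/mol in enthalpy between the separate, relaxed molecules of the two sides at ωB97M-V/def2-TZVP//B3LYP-D3(BJ)/def2-SVP in the gas phase.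

Where does the hydrogen stand at the saddle point? The carbon side has an H9-C9 distance of 1.10 Å at the reactant end of the path and an H9-C9 distance of 1.33 Å at the transition state. The forecast of 1.36 Å for H9-C9 turned out 0.03 Å too long, which counts as a hit. The oxygen side has an H9-O6 distance of 0.99 Å at the product end of the path and an H9-O6 distance of 1.25 Å at the transition state. The forecast of 1.24 Å for H9-O6 turned out 0.01 Å too short, which counts as a hit. The sulfur-sulfur link has an S2-S8 distance of 2.20 Å at the reactant end of the path and an S2-S8 distance of 2.63 Å at the transition state.

One definition for everything that comes next: by bond order is meant the Wiberg bond order in the IAO basis, by charge the IAO charge, at B3LYP-D3(BJ)/def2-SVP. The charges on the hydrogen in transit come as 0.14 e on H9 at the reactant end of the path and 0.24 e on H9 at the transition state. The sulfur bearing the aryl ring has 0.97 e on S8 at the reactant end of the path and 0.70 e on S8 at the transition state.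

The optimised structure has H9-O6 with a bond order of 0.43, H9-C9 with a bond order of 0.45 and S2-S8 with a bond order of 0.37. Alongside these stand C9-S2 with a bond order of 1.35 and S8-O6 with a bond order of 1.11.

What does the motion over the saddle point consist of? H9-O6 makes up 50% of the stretching of the three forming and breaking bonds in the imaginary mode, H9-C9 makes up 50% of the stretching of the three forming and breaking bonds in the imaginary mode and S2-S8 makes up 0% of the stretching of the three forming and breaking bonds in the imaginary mode. Along the path H9-O6 and H9-C9 change together.

And how far has each bond come? H9-O6 stands at 54% of its change in bond order at the transition state, H9-C9 stands at 51% of its change in bond order and S2-S8 stands at 52% of its change in bond order. The three forming and breaking bonds have made 52% of their change in bond order on average, with a synchronicity of 0.99 at the transition state. H9-O6, H9-C9 and S2-S8 are about equally far along at the transition state. The blind forecast that the transition state would be central holds: the transition state is central.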